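`COc1ccc([C@H]2CCc3ccccc3[C:3]2=[O:2])c(OC)c1.[FeH2:5]<-1<-2(<-[C-]#[O+])<-[P:4](C)(CC[NH:7]2CC[P:1]1(C)C)C`

Our organic partner is a ketone: C3-O2 is its carbonyl, C3 lies in a six-membered ring fused to a benzene ring, and the next ring carbon carries a dimethoxyphenyl group. It meets the iron dihydride catalyst at C3, which takes H5a from Fe5: `COc1ccc([C@H]2CCc3ccccc3[C:3]2=[O:2])c(OC)c1.[FeH2:5]<-1<-2(<-[C-]#[O+])<-[P:4](C)(CC[NH:7]2CC[P:1]1(C)C)C>>COc1ccc([C@H]2CCc3ccccc3[C@H:3]2[O-:2])c(OC)c1.[FeH+:5]<-1<-2(<-[NH:7](CC[P:1]1(C)C)CC[P:4]2(C)C)<-[C-]#[O+]`. The two molecules lie together as a single complex at the start. In the starting complex Fe5 bears carbon monoxide and an amine pincer with two dimethylphosphino arms. Fe5 also holds the hydrides H5b and H5a, and N7 holds H7. The drawing shows a hydride transfer from iron to a carbonyl carbon, which gives an ion pair. By the drawing, C3-H5a forms while Fe5-H5a breaks. Behind energies and geometries stands a neural network potential named OrbMol v2. The complex was taken as a singlet throughout.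

The forecaster saw the structures, the type of step, the method and a remark on the start, and no number. The forecaster placed H5b and H5a opposite each other on Fe5 and reasoned that each pushed against the other, which left H5a loose and hydridic. It judged that carbon monoxide, opposite N7, and the electron-rich phosphino arms would steady the five-coordinate cation left behind, and that those small arms left the approach open. It expected the ketone to be less eager, with C3 conjugated to the fused ring and crowded by the neighbouring carbon bearing the dimethoxyphenyl group. It reasoned that H7 would hydrogen bond to O2 as charge built up, and it took this as the main stabiliser of the saddle point and the product. It judged charge separation costly for an isolated complex, but expected a contact pair, with O2 held by H7 beside the cationic metal. It weighed the lost iron-hydride and carbonyl pi bonds against the new carbon-hydrogen bond and the ionic hydrogen bond, and it settled on a modest barrier and a step slightly downhill. It reasoned that such an easy step had a somewhat early saddle, with Fe5-H5a stretched and C3-H5a still long.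

Here is what the calculation found. C3-H5a reads 1.59 Å at the saddle point, and at the saddle point Fe5-H5a is 1.68 Å. The guess for C3-H5a at the transition state, 1.62 Å, lay 0.03 Å too long, and the guess for Fe5-H5a in the transition state, 1.66 Å, proved 0.02 Å too short. O2···H7 measures 1.66 Å in the transition state, and N7-H7 stands at 1.04 Å at the transition state. O2-C3 is 1.26 Å in the transition state. The rest of the iron shell comes next. At the saddle point Fe5-H5b stands at 1.53 Å, and at the transition state Fe5-N7 measures 2.06 Å. At the transition state Fe5-P1 comes to 2.19 Å, and Fe5-P4 is 2.18 Å at the saddle.

Now the energies. OrbMol v2 imitates ωB97M-V/def2-TZVPD, and a small network taught at that level on similar steps corrected its electronic energies. Electronic energies contain no zero-point energy, while a hydrogen moves in this step. Barriers count from the starting form, as gas-phase electronic energy. The step needs a climb of 10.4 kcal/mol to the saddle point. One conformer and arrangement of the partners was followed, and a lower one may exist. For the barrier the forecast came to 9.0 kcal/mol, 1.4 kcal/mol too low. The step ends 6.9 kcal/mol above its start, and the guess of -3.0 kcal/mol for the end minus the start was 9.9 kcal/mol too low.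

H7 stays on N7, and at the end it holds O2 in an ion pair, and its own move was not followed. At the end H5a still bridges to Fe5, though the drawing shows no bond. No bond lengths are given for the start and the end, as too few were checked. Only this step of the cycle was computed.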